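Let us read the groups off the drawing as it stands: `C/[CH:7]=[C:4](\C(F)F)[O:5][B:6](C)C.C[CH:2]=[O:9]>>C[C@H:7]([C:4](C(F)F)=[O:5])[C@@H:2](C)[O:9][B:6](C)C`. On the left, C7 carries a methyl group and is double-bonded to C4. C4 carries a difluoromethyl group and O5, and O5 carries B6 with its two methyl groups. The partner is an aldehyde: C2 carries a methyl group and a hydrogen and is double-bonded to O9.

The step drawn here, read from left to right, is an aldol addition of a boron enolate to an aldehyde over a ring of six in which boron passes from the enolate's oxygen to the aldehyde's.

We mark the changes on the board. C7-C2 forms and B6-O9 forms, while O5-B6 breaks. C4-O5 rises to a double bond, and C7-C4 and O9-C2 each drop to a single bond. The six atoms C7, C4, O5, B6, O9 and C2 make the ring, and at the saddle point it is a chair.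

What should this cost? The forecaster reasoned that boron approaching O9 would pull electron density out of the carbonyl and that the closed relay would make the reorganisation of bonds easy. It expected the difluoromethyl group on C4 to make C7 less nucleophilic and to push the barrier up somewhat. The forecaster expected the step to run downhill on account of a stronger boron-oxygen bond to a more basic alkoxide oxygen, and it expected the fluorine substitution to temper that slightly.

We fix our convention now: what follows is electronic energy at ωB97M-V/def2-TZVP on geometries from B3LYP-D3(BJ)/def2-SVP in the gas phase wherever nothing else is named, with each barrier counted from the separated molecules. The calculation finds a barrier in electronic energy above the separated molecules at ωB97M-V/def2-TZVP//B3LYP-D3(BJ)/def2-SVP in the gas phase that comes to 4.2 kcal/mol. On the height of the climb, the blind forecast of 8.0 kcal/mol for the barrier in electronic energy above the separated molecules at ωB97M-V/def2-TZVP//B3LYP-D3(BJ)/def2-SVP in the gas phase was 3.8 kcal/mol too high.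

Now we walk through the kinds of energy, keeping the same saddle point. Next on the board comes a barrier in electronic energy with zero-point energy above the separated molecules at ωB97M-V/def2-TZVP//B3LYP-D3(BJ)/def2-SVP in the gas phase that comes to 7.0 kcal/mol. Beside it we write a barrier in enthalpy above the separated molecules at ωB97M-V/def2-TZVP//B3LYP-D3(BJ)/def2-SVP in the gas phase that comes to 5.4 kcal/mol. Free energy enters as a barrier in free energy (harmonic, 1 atm) above the separated molecules at ωB97M-V/def2-TZVP//B3LYP-D3(BJ)/def2-SVP in the gas phase that comes to 22.1 kcal/mol.

The treatment of low modes after Grimme places the entropy of each vibration between that of a harmonic oscillator and that of a free rotor, the softer the vibration the closer to the rotor, and it leaves zero-point energy and enthalpy harmonic. With that treatment we have a barrier in free energy (low modes after Grimme, 1 atm) above the separated molecules at ωB97M-V/def2-TZVP//B3LYP-D3(BJ)/def2-SVP in the gas phase that comes to 21.4 kcal/mol.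

Then comes the standard state. The harmonic treatment gives a barrier in free energy (harmonic, 1 M) above the separated molecules at ωB97M-V/def2-TZVP//B3LYP-D3(BJ)/def2-SVP in the gas phase that comes to 20.2 kcal/mol. The low-mode treatment gives a barrier in free energy (low modes after Grimme, 1 M) above the separated molecules at ωB97M-V/def2-TZVP//B3LYP-D3(BJ)/def2-SVP in the gas phase that comes to 19.5 kcal/mol.

Now we move the zero to the complex of the two partners. From there the computed climb is a barrier in electronic energy above the complex of the two partners at ωB97M-V/def2-TZVP//B3LYP-D3(BJ)/def2-SVP in the gas phase that comes to 9.6 kcal/mol. On that zero we also note a barrier in free energy (harmonic, 1 atm) above the complex of the two partners at ωB97M-V/def2-TZVP//B3LYP-D3(BJ)/def2-SVP in the gas phase that comes to 15.4 kcal/mol. The low modes treated as above give a barrier in free energy (low modes after Grimme, 1 atm) above the complex of the two partners at ωB97M-V/def2-TZVP//B3LYP-D3(BJ)/def2-SVP in the gas phase that comes to 13.9 kcal/mol.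

How far apart do the two zeros lie? Counted from the complex of the two partners the barrier in electronic energy at B3LYP-D3(BJ)/def2-SVP in the gas phase is 7.7 kcal/mol higher than counted from the separated molecules. One caution: in a basis of this size each partner borrows the other's basis functions once the two are close, which lowers the complex and the transition state by a few kcal/mol against the separated molecules (basis-set superposition).

Where does the step lead? We write down a reaction energy in electronic energy between the separate, relaxed molecules of the two sides at ωB97M-V/def2-TZVP//B3LYP-D3(BJ)/def2-SVP in the gas phase that comes to -27.2 kcal/mol. The blind forecast of -18.0 kcal/mol for the reaction energy in electronic energy between the separate, relaxed molecules of the two sides at ωB97M-V/def2-TZVP//B3LYP-D3(BJ)/def2-SVP in the gas phase was 9.2 kcal/mol too high. The path has a reaction energy in electronic energy between the minima at the two ends of the path at ωB97M-V/def2-TZVP//B3LYP-D3(BJ)/def2-SVP in the gas phase that comes to -14.4 kcal/mol. We add a reaction energy in electronic energy between the minima at the two ends of the path at B3LYP-D3(BJ)/def2-SVP in the gas phase that comes to -13.7 kcal/mol.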